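Here are the two sides of the step, and you want its bonds by their labels: `CC(C)(C)O[C:2]1=[CH:9][C:5](=O)[C@@H:6]1C#N>>CC(C)(C)O/[C:2]([CH:9]=[C:5]=O)=[CH:6]\C#N`. The step drawn here, read from left to right, is an electrocyclic ring opening of a cyclobutenone to a vinylketene. Which bond has to break? C5-C6 breaks, and the ring opens there. Which bonds are new on the right? No two atoms that stand apart on the left are joined on the right, but three drawn bonds between joined atoms change. C5-C9 rises to a double bond, C2-C6 rises to a double bond, and C9-C2 drops to a single bond. What is the molecule on the left? It is a four-membered ring of carbon atoms with a ketone carbonyl and one carbon-carbon double bond. And on the right? It is an open chain that ends in a ketene. What sits at the reacting atoms? C2 carries the tert-butoxy group through its oxygen, and C9 carries one hydrogen. C5 is the ketone carbon on the left and the central carbon of the ketene on the right. C6 carries the cyano group and one hydrogen. On the left C6 is a stereocentre; on the right it is a doubly bonded carbon, and the drawing puts the cyano group and the tert-butoxy oxygen on the same side of C2-C6.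

Reaction energies are differences between the minima at the two ends of the path; the energies are electronic, in the gas phase; the two levels differ in how the energy is computed, not in the structures: the geometries are those of B3LYP-D3(BJ)/def2-SVP. This step's reaction energy reads -0.4 kcal/mol at M06-2X/def2-TZVP and 2.0 kcal/mol at ωB97M-V/def2-TZVP: a shift of +2.4 kcal/mol; so the reaction energy changes sign with the level. In this class, with 127 steps counted, the median shift is +2.6 kcal/mol, with eight of ten between +2.1 kcal/mol and +3.4 kcal/mol; this step, one of those counted, lies inside that span. On a further step of the class, add 2.6 kcal/mol to its reaction energy at M06-2X/def2-TZVP to estimate the one at ωB97M-V/def2-TZVP, give or take 0.8 kcal/mol (how far that span reaches from its median); it is the shift's spread that the margin measures: how near either level comes to the true value is another matter. Worked on this step, -0.4 kcal/mol plus 2.6 kcal/mol makes 2.2 kcal/mol; the value computed at ωB97M-V/def2-TZVP is 2.0 kcal/mol; the two values lie 0.2 kcal/mol apart, inside the margin.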